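`CC(C)(C)[C:7]#[N+:8][CH2-:6].CS[C:5]#[CH:3]>>CS[C:5]1=[CH:3][C:7](C(C)(C)C)=[N:8][CH2:6]1`

`CC(C)(C)[C:7]#[N+:8][CH2-:6].Br[C:5]#[CH:3]>>CC(C)(C)[C:7]1=[N:8][CH2:6][C:5](Br)=[CH:3]1`

The two reactions drawn here belong to one class: read from left to right, each is a 1,3-dipolar cycloaddition of a nitrile ylide to an alkyne.

The nitrile ylide is the same in the methylthio member and the bromo member. Its chain runs from a tert-butyl group on C7 through N8, which carries the positive formal charge, to the methylene carbon C6, which carries the negative one. The partner in each member is a terminal alkyne, with a hydrogen on C3 and a substituent on C5. Two bonds form in each reaction: C7-C3 joins the nitrile carbon of the ylide to the terminal alkyne carbon, and C6-C5 joins the methylene end to the substituted alkyne carbon. No bond breaks as drawn. The triple bond C3-C5 becomes a double bond inside the new ring, the carbon-nitrogen triple bond of the ylide becomes a double bond, and the formal charges vanish. The one group that is changed is the substituent on C5: a methylthio group, bound through sulfur, in the methylthio member and a bromine atom in the bromo member. This group sits directly on an atom that gains a bond, C5 being one end of C6-C5. Each product is a five-membered ring of one nitrogen and four carbons, in which C6 stands as the ring methylene between N8 and C5.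

The zero of both barriers is the separated molecules; the geometries come from B3LYP-D3(BJ)/def2-SVP for both levels; a gap is called only where it is larger than 1.0 kcal/mol; the kind of energy and the medium stay the same throughout: electronic energy, in the gas phase.

The barriers at M06-2X/def2-TZVP are 4.8 kcal/mol for the methylthio member and 7.1 kcal/mol for the bromo member: the two lie 2.3 kcal/mol apart, and the methylthio member has the lower barrier.

At ωB97M-V/def2-TZVP one finds a barrier of 4.4 kcal/mol for the methylthio member and of 6.4 kcal/mol for the bromo member, a gap of 2.0 kcal/mol with the methylthio member as the lower.

With the change of level the methylthio member's barrier moves by -0.4 kcal/mol and the bromo member's by -0.7 kcal/mol; the gap between the two, counted as the bromo member's barrier less the methylthio member's, changes from +2.3 kcal/mol to +2.0 kcal/mol, by 0.3 kcal/mol.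

Over 218 counted pairs, made of 239 reactions of this class, 0.4 kcal/mol is the median size of a barrier's move and 0.2 kcal/mol that of a gap's; eight of ten gaps move by 0.3 kcal/mol or less; counted over the 131 pairs whose gap is called at M06-2X/def2-TZVP: the same order at ωB97M-V/def2-TZVP in 126, the other order in none, too close to call in 5; this pair is one of those counted.

For a further pair of this class, the gap at ωB97M-V/def2-TZVP is usually found within 0.3 kcal/mol of the gap at M06-2X/def2-TZVP; a barrier by itself moves by 0.4 kcal/mol in the median, at least twice as far as a gap (0.2 kcal/mol); what is counted is what the change of level does to a pair's gap, not the error of either level.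

This pair's gap moves by 0.3 kcal/mol, within the allowance of 0.3 kcal/mol; and the order stands: the lower barrier is the methylthio member's at M06-2X/def2-TZVP and at ωB97M-V/def2-TZVP.

How often such an estimate holds was counted on some computed cases of the class; for further cases it may hold less often.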